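The (trimethylsilyl)methyl member is drawn as `C[Si](C)(C)C[C:2]1=[CH:7][C@H:5](C)[O:9]1>>C[Si](C)(C)C[C:2](/[CH:7]=[CH:5]/C)=[O:9]`, and the 3-pyridyl member as `C[C@@H:5]1[CH:7]=[C:2](c2cccnc2)[O:9]1>>C/[CH:5]=[CH:7]/[C:2](c1cccnc1)=[O:9]`. The pair shown is made of two reactions of a single class: from left to right as drawn, a four-electron ring opening of a 2H-oxete each time.

The two members differ in a single group, the one on C2: the (trimethylsilyl)methyl member carries a (trimethylsilyl)methyl group there, the 3-pyridyl member a 3-pyridyl group. On the left-hand side of each reaction stands a four-membered ring of O9, C2, C7 and C5, with a double bond between C2 and C7 and a methyl group on C5. On the right-hand side of each stands an open chain in which C2 is a ketone carbon. In both reactions O9-C5 breaks, and the ring is gone. O9-C2 and C7-C5, single on the left-hand side, are double on the right-hand side; C2-C7, double on the left-hand side, is single on the right-hand side. The changed group is bonded directly to C2, an atom whose bonds change, on both sides. Its atom on C2 is a methylene carbon in the (trimethylsilyl)methyl member, with the silicon one atom beyond it, and a carbon of the pyridine ring in the 3-pyridyl member, with the ring nitrogen two atoms beyond it. C5 stands two bonds from C2 on each side.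

Gas phase and electronic energy are common to the four reaction energies; for both members the reaction energy is taken between the reactant and the product, each at its lowest located minimum, right-hand side less left-hand side; lower means more negative or less positive, and a lower member is named only where the two differ by more than 1.0 kcal/mol; the structures of reactants and products were optimised once, at B3LYP-D3(BJ)/def2-SVP, and both levels use them. The (trimethylsilyl)methyl member's reaction energy at B3LYP/def2-SVP amounts to -27.5 kcal/mol, the 3-pyridyl member's to -25.9 kcal/mol: a difference of 1.6 kcal/mol, and the (trimethylsilyl)methyl member lies lower. At B3LYP-D3(BJ)/def2-SVP the reaction energy of the (trimethylsilyl)methyl member is -28.2 kcal/mol and that of the 3-pyridyl member -26.5 kcal/mol; the (trimethylsilyl)methyl member's reaction energy is the lower of the two, by 1.7 kcal/mol. The difference, the 3-pyridyl member's reaction energy less the (trimethylsilyl)methyl member's, is itself a reaction energy: that of a formal exchange, the 3-pyridyl member's reaction run forwards and the (trimethylsilyl)methyl member's run backwards. The (trimethylsilyl)methyl member's reaction energy shifts by -0.7 kcal/mol between B3LYP/def2-SVP and B3LYP-D3(BJ)/def2-SVP; the 3-pyridyl member's shifts by -0.6 kcal/mol; the difference was +1.6 kcal/mol and becomes +1.7 kcal/mol: a change of 0.1 kcal/mol. For this class the count runs over 368 pairs, which draw on 264 reactions: the median shift of a reaction energy is 0.6 kcal/mol in size, the median change of a difference 0.3 kcal/mol; eight in ten differences change by 0.6 kcal/mol or less; a lower member can be named at B3LYP/def2-SVP in 310 pairs: at B3LYP-D3(BJ)/def2-SVP the same member is lower in 297, the other in none, and the call is too close in 13; that count includes this pair. On a further pair from this class, carry the difference at B3LYP/def2-SVP over unchanged; eight times out of ten the difference at B3LYP-D3(BJ)/def2-SVP lies within 0.6 kcal/mol of that; of the 310 ranked pairs the ranking survives in 297; the 0.3 kcal/mol of a difference compares with 0.6 kcal/mol for a reaction energy on its own: at least double; what is measured is the change of level, not the error of either level. The rule, applied to this pair, misses by 0.1 kcal/mol, within the 0.6 kcal/mol allowed; and the (trimethylsilyl)methyl member keeps the lower reaction energy from B3LYP/def2-SVP to B3LYP-D3(BJ)/def2-SVP.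

How often such an estimate holds was counted on some computed cases of the class; for further cases it may hold less often.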